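Bonds to make and break in `[NH:5]=[CH2:9].CC(C)[CH:7]([NH2:3])[CH2:1]O>>O[CH2:1][CH2:9][NH2:5].[H]/[N:3]=[CH:7]\C(C)C`: C1-C9 and N5-H3 to make, C7-C1 and N3-H3 to break. A class here gathers steps in which the same bonds change; in this step a carbon-carbon bond forms, a hydrogen-nitrogen bond forms, a carbon-carbon bond breaks, a hydrogen-nitrogen bond breaks, a carbon-nitrogen single bond becomes a double bond and a carbon-nitrogen double bond becomes a single bond; its fellow members are steps that start from two molecules, from a public data set, recomputed here. In the steps of one class the same bonds change and the same ones share an atom; the members have at most 10 non-hydrogen atoms.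

Notes on the drawing. The small molecule, `[CH2:9]=[NH:5]`, is methanimine: C9 carries two hydrogens and a double bond to N5, and N5 carries one hydrogen. The other molecule, `CC(C)[CH:7]([NH2:3])[CH2:1]O`, is an amino alcohol. Its C7 bears an isopropyl group, one hydrogen, the amino nitrogen N3 and the carbon C1. N3 carries H3 and one further hydrogen, and C1 carries a hydroxyl group and two hydrogens.

C1 passes with its hydroxyl group from C7 to C9, and H3 passes from N3 to N5. C7-N3 rises to a double bond and C9-N5 drops to a single bond. At the saddle point the reacting atoms C1, C7, N3, H3, N5 and C9 form a ring of six atoms.

What is new on the product side: `[NH2:5][CH2:9][CH2:1]O`, ethanolamine, has the new carbon-carbon link between C1 and C9, and its N5 now bears two hydrogens. The second product, `[H]/[N:3]=[CH:7]\C(C)C`, is the imine of isobutyraldehyde, with a new double bond between C7 and N3; C7 now bears one hydrogen and the isopropyl group, and N3 bears one hydrogen.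

The two barriers are taken from the separated molecules; one level serves throughout, B3LYP-D3(BJ)/def2-SVP, for geometries and harmonic frequencies too; free energies are for ideal gases at 1 atm each, 298.15 K; in this class two molecules meet at the saddle point. Three terms lead from the electronic barrier to the free energy of activation: zero-point energy, thermal enthalpy, and minus the temperature times the entropy, each as a change. For this step the calculation gives 59.8 kcal/mol in electronic energy and 70.4 kcal/mol in free energy: its correction is +10.6 kcal/mol. +12.4 kcal/mol is the entropy term by itself: where two molecules moved and turned freely, one unit does so at the saddle point, and the rest has become vibration. Over 91 counted steps of the class: a median correction of +10.5 kcal/mol, +8.4 kcal/mol to +11.7 kcal/mol for four in five; this step's correction lies inside that range. To estimate a further step of this class, add 10.5 kcal/mol to its electronic barrier and expect to be within 2.1 kcal/mol, as for at least four in five counted steps. Checked on this step itself: 70.3 kcal/mol from the rule, 70.4 kcal/mol from the calculation, a distance of 0.1 kcal/mol, inside the margin. B3LYP-D3(BJ)/def2-SVP puts this step's electronic barrier too low: on the same geometries ωB97M-V/def2-TZVP gives 72.1 kcal/mol.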